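`F[C:4]([CH:5]=[CH2:3])=[CH2:8].C[C:2]#[C:7]C#N>>C[C:2]1=[C:7](C#N)[CH2:8][C:4](F)=[CH:5][CH2:3]1`

`C[Si](C)(C)[C:4]([CH:5]=[CH2:3])=[CH2:8].C[C:2]#[C:7]C#N>>C[Si](C)(C)[C:4]1=[CH:5][CH2:3][C:2](C)=[C:7](C#N)[CH2:8]1`

Each of the two reactions drawn here, read from left to right, is a Diels-Alder reaction with an alkyne as the dienophile.

Same in the fluoro member and the trimethylsilyl member: the dienophile, an alkyne with a triple bond between C2 and C7, a methyl group on C2 and a cyano group on C7. Same as well: the diene skeleton, a chain of four carbons running C8, C4, C5, C3, with double bonds at C4-C8 and C3-C5. C8 and C3 are its methylene ends, and C5 carries one hydrogen.

Two bonds form in each reaction: C3-C2 and C8-C7. No bond breaks as drawn. In the same step, C4-C8 and C3-C5 each drop to a single bond, C5-C4 rises to a double bond, and the triple bond C2-C7 becomes a double bond.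

The one change sits on C4: a fluorine atom in the fluoro member, a trimethylsilyl group joined through its silicon in the trimethylsilyl member. C4 is an inner diene carbon and forms no new bond itself, but it is directly bonded to C8, which does.

Each product is a cyclohexadiene, a ring of six atoms in the order C2, C7, C8, C4, C5, C3. Its double bonds are C2-C7 and C5-C4, and C3 and C8 are ring methylenes.

Each structure is optimised at B3LYP-D3(BJ)/def2-SVP, and the harmonic frequencies are computed on it at the same level; either member's barrier starts from the separated molecules; a gap is called only where it is larger than 1.0 kcal/mol; the level and the medium stay the same throughout: B3LYP-D3(BJ)/def2-SVP, in the gas phase; 298.15 K and 1 atm, ideal gas, are the conditions of the free energies; at the saddle point the two molecules move as one: of two molecules' translation and rotation only one molecule's is left, and the free energy counts that loss where the electronic energy does not.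

For the fluoro member the barrier in electronic energy is 19.4 kcal/mol, for the trimethylsilyl member it is 15.2 kcal/mol; between the two lies a gap of 4.2 kcal/mol, the trimethylsilyl member being the lower.

In free energy one finds a barrier of 32.3 kcal/mol for the fluoro member and of 27.6 kcal/mol for the trimethylsilyl member, a gap of 4.7 kcal/mol with the trimethylsilyl member as the lower.

Going from electronic energy to free energy, the barrier of the fluoro member moves by +12.9 kcal/mol, that of the trimethylsilyl member by +12.4 kcal/mol; the gap between the two, counted as the trimethylsilyl member's barrier less the fluoro member's, changes from -4.2 kcal/mol to -4.7 kcal/mol, by 0.5 kcal/mol.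

For the 215 pairs counted in this class, which 239 reactions make up, barriers move by 12.5 kcal/mol in the median, gaps by 0.4 kcal/mol, each taken without its sign; in eight of ten pairs the gap moves by 0.7 kcal/mol at most; where the gap is called in electronic energy, in 138 pairs, the order holds in free energy in 126, turns in none and is too close to call in 12; this pair is one of those counted.

Turning to a further pair of the class, carry the gap over from electronic energy to free energy unchanged and allow 0.7 kcal/mol, which covers eight cases of ten; the barriers themselves move at least twice as far: 12.5 kcal/mol in the median against 0.4 kcal/mol; how true the harmonic treatment is lies outside these numbers.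

This pair's own move of the gap, 0.5 kcal/mol, lies within the 0.7 kcal/mol that covers eight cases of ten; the trimethylsilyl member has the lower barrier in electronic energy and in free energy alike: the order holds.

How often such an estimate holds was counted on some computed cases of the class; for further cases it may hold less often.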